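Two molecules meet here: an open chain of two conjugated double bonds that ends in a cyano group, and an aldehyde that carries an isopropyl group. The whole reaction is `N#C/[CH:8]=[CH:2]/[CH:7]=[CH2:9].CC(C)[CH:4]=[O:3]>>CC(C)[C@H:4]1[CH2:9][CH:7]=[CH:2][C@@H:8](C#N)[O:3]1`. The product is a six-membered ring holding one oxygen atom and one double bond. Two bonds form, C9-C4 and C8-O3.

By name, partner A is `[CH2:9]=[CH:7]/[CH:2]=[CH:8]/C#N`, which bears C2, C7, C8 and C9, and partner B is `CC(C)[CH:4]=[O:3]`, which bears O3 and C4. As for the start, where the path begins, the two partners lie side by side in one complex.

In e, and in the order reactant end of the path, transition state, product end, the labelled atoms bear these IAO charges, at B3LYP-D3(BJ)/def2-SVP: C9 -0.25, -0.28, -0.26; C7 -0.14, -0.08, -0.12; C2 -0.08, -0.15, -0.17; C8 -0.19, -0.05, 0.07; C4 0.28, 0.17, 0.10; O3 -0.40, -0.45, -0.39.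

C4 is the carbonyl carbon of the aldehyde, with the isopropyl group beside it, and the largest shift toward negative charge among the labelled atoms on the way to the transition state is C4's: 0.11 e.

C8 is the chain carbon that carries the cyano group, and the largest shift toward positive charge among the labelled atoms on the way to the transition state is C8's: 0.14 e.

For the cyano-bearing chain counted as one unit, partner A as a whole bears a net charge of +0.15 e at the transition state: it has given up that much negative charge to the other partner.

Bond by bond, the Wiberg order (IAO basis, at B3LYP-D3(BJ)/def2-SVP) at the reactant end of the path, the transition state, the product end: C9-C4 0.00, 0.52, 0.99; C8-O3 0.01, 0.35, 0.98; C7-C2 1.11, 1.44, 1.92; C9-C7 1.88, 1.36, 1.03; C2-C8 1.76, 1.41, 0.99; C4-O3 1.90, 1.40, 0.93.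

C9 is the methylene end of the chain and O3 is the carbonyl oxygen; among the bonds that form or break the one furthest along at the transition state is C9-C4, which forms, at 52% of its change in bond order; the one least far along is C8-O3, which forms, at 35%.

Added up over the changing bonds that end at one atom, the Wiberg orders at the reactant end of the path, at the transition state and at the product end come to: C4 (C9-C4 and C4-O3): 1.90, 1.92, 1.92, the same within 0.10 at all three; C8 (C8-O3 and C2-C8): 1.77, 1.76, 1.97, at the transition state neither lowest nor highest by as much as 0.10.

The six reacting atoms close a ring at the endo transition state, and the climb to it from the chain and the aldehyde comes out as a 28.7 kcal/mol barrier in electronic energy above the separated molecules at ωB97M-V/def2-TZVP//B3LYP-D3(BJ)/def2-SVP in the gas phase.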